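Here are two reactions as drawn: `[H]/N=[C:2](/N)[C:6](=C)[C:4](=O)[NH2:8]>>C=[C:6]=[C:4]=O.N=[C:2](N)[NH2:8]` is the first reaction and `C=[C:11]1[C:3](=O)C[C:1](C)=[C:10]1O>>C=[C:11]=[C:10](O)[C:1]1(C)C[C:3]1=O` is the second reaction. I read them the way I read any scheme, atom by atom, and only then ask what the calculation makes of them.

The first reaction starts from one open-chain molecule, `[H]/N=[C:2](/N)[C:6](=C)[C:4](=O)[NH2:8]`. In its middle stands C6, which carries a terminal methylene group through a double bond. On one side C6 is joined to C2, the carbon of an amidine group, with an imine nitrogen and an amino group on it. On the other side C6 is joined to C4, the carbonyl carbon of a primary amide, and the amide nitrogen is N8. What happens is a handing over of the amino group N8 from C4 to C2. C2-N8 forms. C2-C6 breaks, and C4-N8 breaks. C4-C6 rises to a double bond. At the transition state the reacting atoms C2, C6, C4 and N8 form a ring of four atoms. With those two bonds gone, the molecule has come apart into two. C2 leaves with three nitrogens on it, which is guanidine, `N=[C:2](N)[NH2:8]`. The rest is `C=[C:6]=[C:4]=O`, a chain of three carbons and one oxygen in which every link is a double bond. The cumulated chain and the carbon with three nitrogens are both new at the end. How high is the climb to that four-atom ring?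

Each barrier is counted from the minimum at the reactant end of the path; all stand at ωB97M-V/def2-TZVP on geometries from B3LYP-D3(BJ)/def2-SVP in the gas phase. The frequencies at B3LYP-D3(BJ)/def2-SVP give the zero-point and thermal terms; the temperature is 298.15 K. For the first reaction, in kcal/mol: 91.3 in electronic energy, 88.5 with zero-point energy, 88.4 as an enthalpy, 88.6 as a free energy (harmonic, 1 atm), 88.6 as a free energy (low modes after Grimme, 1 M).

The second reaction also starts from a single molecule, `C=[C:11]1[C:3](=O)C[C:1](C)=[C:10]1O`, but this one is a five-membered carbon ring. Going round it: C11 bears a methylene group outside the ring, C3 is a ketone carbonyl, then comes a ring methylene, then C1 with a methyl group, then C10 with a hydroxyl group, and C10 is joined back to C11. C1 and C10 share the double bond inside the ring. With the hydroxyl group on C10, that corner is an enol. Here the carbonyl carbon C3 lets go of C11 and takes hold of C1. C3-C1 forms. C3-C11 breaks. C10-C11 rises to a double bond, and C10-C1 drops to a single bond. The reacting atoms C3, C11, C10 and C1 form a ring of four atoms at the transition state. The product is `C=[C:11]=[C:10](O)[C:1]1(C)C[C:3]1=O`. The five-membered ring is gone. In its place stands a three-membered ring made of C1, the old ring methylene and C3, still with its carbonyl oxygen. C1 keeps its methyl group and now carries a side chain: C10 with its hydroxyl group, then C11, then the methylene end, joined by two cumulated double bonds. What does this rearrangement cost?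

From electronic energy to free energy, the second reaction's barrier in kcal/mol reads 91.3, 88.5 (zero-point energy added), 88.7 (enthalpy), 88.3 (free energy, harmonic, 1 atm), 88.3 (free energy, low modes after Grimme, 1 M).

Read off the drawings, the two have several things in common. Each starting molecule has a methylene group on a carbon that sits next to a carbonyl carbon. In each, that methylene-bearing carbon gives up one single bond to another carbon and ends inside a run of cumulated double bonds. In each, one new bond forms and the reacting atoms close a ring of four at the transition state. They also part ways in plenty. The first reaction moves a nitrogen, and its molecule holds three nitrogens and one oxygen. The second reaction moves a carbonyl carbon, has carbon alone among its reacting atoms, and its molecule holds two oxygens. In the first reaction the carbonyl carbon ends up within the cumulated chain; in the second reaction it ends up in the small ring. One starts open-chain, the other cyclic. What do the calculations say once the two are set side by side?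

To begin with the bookkeeping, the first reaction turns one molecule into two, the second reaction one into one; in neither is a hydrogen among the atoms whose bonds form or break. What does zero-point energy do to each barrier? Adding zero-point energy moves the first reaction's barrier by -2.8 kcal/mol and the second's by -2.8 kcal/mol: about the same step in both. And the step on to the free energy? From enthalpy to free energy (harmonic, 1 atm) the first reaction's barrier shifts by +0.2 kcal/mol and the second's by -0.4 kcal/mol: the two steps are about the same. Where do these zero-point steps stand among other computed reactions of their own kind? The first reaction's zero-point step, -2.8 kcal/mol, lies between the first and the last tenth of the 1,588 computed reactions in which one molecule ends as more: median -4.2 kcal/mol, first and last tenth -6.1 kcal/mol and -2.3 kcal/mol. The second reaction's zero-point step, -2.8 kcal/mol, lies between the first and the last tenth of the 5,363 computed reactions in which one molecule stays one: median -2.2 kcal/mol, first and last tenth -3.9 kcal/mol and -0.9 kcal/mol. Then there is the change of standard state. From 1 atm to 1 M neither free-energy barrier moves: in each reaction one species becomes one saddle point. How do the two barriers stand to each other at the start and at the end of the walk? The first reaction's barrier less the second's is 0.0 kcal/mol in electronic energy and +0.3 kcal/mol in free energy (low modes after Grimme, 1 M): the gap moves by less than 1.0 kcal/mol. And among pairs of this sort at large, this pair's two zero-point steps are about the same; in 66 of 100 pairs of this kind the zero-point step is the lower for the reaction whose molecule ends as more.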